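A: The forecaster had the structures, the bonds that change, the level and the medium, and it had no number of the calculation. The step as drawn is `CCC[C:3](C)([CH3:2])[Se@@:4](C)=[O:8]>>CCC[C:3](C)=[CH2:2].C[Se:4][OH:8]`.

B: What class of step is that?

A: The step drawn here, read from left to right, is a selenoxide syn elimination.

B: What can anyone read off the drawing?

A: C3 carries a propyl group, a methyl group, C2 and Se4. Se4 carries a second methyl group and O8, and H2 sits on C2. H2-O8 forms, while H2-C2 and C3-Se4 break in the same step. On the right, C2 and C3 are joined by a double bond, and Se4-O8 has dropped from a double to a single bond.

B: How did the forecaster approach the barrier?

A: The forecaster reasoned that O8 would act as an internal base toward H2. It thought the tertiary C3-Se4 bond should be weak and cheap to cleave. The forecaster argued that the alkyl groups on C3 would stabilise the developing double bond.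

B: Did it see anything working against that?

A: The methyl carbon C2 was thought to offer no stabilisation to partial negative character. The forecaster judged the oxygen on selenium to be quite basic. The forecaster concluded that the tertiary centre should keep the barrier down, and it guessed a definite figure.

B: And the geometry at the top of the climb?

A: The forecaster expected C3-Se4 to be stretched beyond its resting length. It thought H2-C2 should be elongated with the new H2-O8 bond still long. The forecaster concluded that the transition state should be central, since breaking and making should both be partly advanced.

B: Let us go to the calculation. Where does the bond to selenium stand?

A: The computed path has a C3-Se4 distance of 2.05 Å at the reactant end of the path and a C3-Se4 distance of 2.58 Å at the transition state. The forecast of 2.40 Å for C3-Se4 was 0.18 Å too short.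

B: And the bond that gives up the hydrogen?

A: Here the optimised structures have an H2-C2 distance of 1.10 Å at the reactant end of the path and an H2-C2 distance of 1.29 Å at the transition state. The forecast of 1.35 Å for H2-C2 was 0.06 Å too long, which counts as a hit.

B: How close is the hydrogen to its new partner?

A: The oxygen side shows an H2-O8 distance of 1.34 Å and an H2-O8 distance of 0.98 Å at the product end of the path. The cycle of atoms also has an angle H2-C2-C3-Se4 of -7° at the transition state.

B: How far have the bonds come in electronic terms?

A: By bond order is meant the Wiberg bond order in the IAO basis, by charge the IAO charge, at B3LYP-D3(BJ)/def2-SVP. The saddle structure carries H2-C2 with a bond order of 0.54 at the transition state, H2-O8 with a bond order of 0.36 and C3-Se4 with a bond order of 0.39. In the carbon skeleton there is C2-C3 with a bond order of 1.30.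

B: What does that come to as progress?

A: For the bond at selenium, C3-Se4 stands at 51% of its change in bond order. On the hydrogen's side, H2-C2 stands at 44% of its change in bond order, and H2-O8 stands at 43% of its change in bond order.

B: How do the hydrogen's two bonds relate to each other?

A: Along the path H2-C2 and H2-O8 change together, and H2-C2 and H2-O8 are about equally far along at the transition state. Over all three, the three forming and breaking bonds have made 46% of their change in bond order on average at the transition state. The path runs in one stage. On the position of the saddle point, the blind forecast that the transition state would be central holds: the transition state is central.

B: Now the energies.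

A: Unless something else is named, an energy here is an electronic energy at ωB97M-V/def2-TZVP on geometries from B3LYP-D3(BJ)/def2-SVP in the gas phase and a barrier is counted from the reactant at its lowest located minimum. For the step as a whole there is a reaction energy that comes to 1.5 kcal/mol between the separate, relaxed molecules of the two sides, in electronic energy at ωB97M-V/def2-TZVP//B3LYP-D3(BJ)/def2-SVP in the gas phase.

B: And how high is the climb?

A: The calculation gives a 24.6 kcal/mol barrier above the reactant at its lowest located minimum, in electronic energy at ωB97M-V/def2-TZVP//B3LYP-D3(BJ)/def2-SVP in the gas phase. The blind forecast of 22.0 kcal/mol for the barrier in electronic energy above the reactant at its lowest located minimum at ωB97M-V/def2-TZVP//B3LYP-D3(BJ)/def2-SVP in the gas phase was 2.6 kcal/mol too low.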